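The forecaster's first thought on seeing the two structures was a dipolar cycloaddition, and it expected the ring to close in one step. I write the reaction down before I go on: `C=C[C:6]#[N+:1][O-:9].CN(C)/[CH:3]=[CH:2]/C#N>>C=C[C:6]1=[N:1][O:9][C@@H:3](N(C)C)[C@@H:2]1C#N`.

I read the drawing. One molecule is a linear carbon-nitrogen-oxygen unit with a vinyl group on the carbon end, a formal plus on nitrogen and a formal minus on oxygen. The other is an alkene with a dimethylamino group on one carbon and a cyano group on the next. I fix the names: partner A is `C=C[C:6]#[N+:1][O-:9]`, which bears N1, C6 and O9, and partner B is `CN(C)/[CH:3]=[CH:2]/C#N`, which bears C2 and C3. In the product the dimethylamino group stands on C3 and the cyano group on C2. The bond C6-C2 forms. The bond O9-C3 forms. The product ring has five atoms, and both new bonds lie in it.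

Now the forecast, step by step. The forecaster reasoned that the dimethylamino group would make C2 the nucleophilic end of the alkene. It thought of C6 as the electrophilic end of the dipole, so it expected the contact of these two carbons to govern the approach. The forecaster pictured oxygen as the nucleophilic end of the dipole, and it expected oxygen to pair with a C3 made partly positive by the amine lone pair. From this polarisation the forecaster concluded that the carbon-carbon bond should be the more developed of the two at the saddle point, and that the oxygen-carbon contact should still be the longer one. That is how its two length guesses were reached.

For the barrier, the forecaster argued that cycloadditions of this kind of dipole to alkenes should cost little. It expected the amino and cyano groups, acting on the two ends of the alkene, to bring the cost down further. It thought that the vinyl group on C6 would help slightly as well.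

For the position of the saddle point, the forecaster reasoned that making two sigma bonds and a ring should release much energy. It judged that such a release should put the saddle point on the reactant side, and that the more developed carbon-carbon bond would not alter this call.

I commit to that and move to the calculation. Geometry comes before energy. I take the carbon-carbon contact. The optimised saddle point has C6-C2 at 2.17 Å at the transition state. On this distance, the forecast of 2.15 Å for C6-C2 came out 0.02 Å too short, which counts as a hit. Now the oxygen end. The same structure shows O9-C3 at 2.47 Å. The forecast of 2.55 Å for O9-C3 came out 0.08 Å too long, which counts as a hit. For scale I note where both distances end up: the path arrives at C6-C2 at 1.52 Å at the product end of the path and O9-C3 at 1.48 Å.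

Next, the height. I need a convention: unless something else is named, an energy here is an electronic energy at ωB97M-V/def2-TZVP on geometries from B3LYP-D3(BJ)/def2-SVP in the gas phase, and a barrier is counted from the separated molecules. I look at the geometry level's own splitting: the 20.2 kcal/mol of electronic energy to distort partner A, the 4.8 kcal/mol of electronic energy to distort partner B and the electronic interaction energy of -18.6 kcal/mol between them add up to the barrier of 6.4 kcal/mol in electronic energy above the separated molecules at B3LYP-D3(BJ)/def2-SVP in the gas phase. Which partner pays? The electronic distortion energy of partner B at B3LYP-D3(BJ)/def2-SVP in the gas phase, 4.8 kcal/mol, is smaller than that of partner A, 20.2 kcal/mol. Then the energy of the whole step, where the calculation finds a reaction energy in electronic energy between the separate, relaxed molecules of the two sides at ωB97M-V/def2-TZVP//B3LYP-D3(BJ)/def2-SVP in the gas phase that comes to -42.2 kcal/mol. Then the climb itself, which comes out as a 10.8 kcal/mol barrier in electronic energy above the separated molecules at ωB97M-V/def2-TZVP//B3LYP-D3(BJ)/def2-SVP in the gas phase. As to that figure, the blind forecast of 11.0 kcal/mol for the barrier in electronic energy above the separated molecules at ωB97M-V/def2-TZVP//B3LYP-D3(BJ)/def2-SVP in the gas phase came out 0.2 kcal/mol too high, which counts as a hit.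

What remains is where on the path the saddle point lies. I need a measure of bonding: the bond orders are of Wiberg's kind, in the IAO basis and the charges are IAO charges, at B3LYP-D3(BJ)/def2-SVP. I take the carbon-carbon bond: C6-C2 has made 33% of its change in bond order at the transition state. Then the oxygen-carbon bond: O9-C3 has made 16% of its change in bond order. Over both, the two forming bonds have made 24% of their change in bond order on average. Regarding the position, the blind forecast that the transition state would be early holds: the saddle point is early.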